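Of the bonds to be made and broken in `CC(=O)[C:2]1=[CH:5][C@:4]2(C(F)(F)F)[CH:1]=[CH:9][C@H:10]1[C:8](=O)[O:3]2>>O=[C:8]=[O:3].CC(=O)[c:2]1[cH:10][cH:9][cH:1][c:4](C(F)(F)F)[cH:5]1`, C10-C8 and C4-O3 are the two that break, and none has to form. As drawn, from left to right, this step is a retro-Diels-Alder loss of carbon dioxide from the bicyclic adduct of a 2-pyrone and an alkyne.

The reactant `CC(=O)[C:2]1=[CH:5][C@:4]2(C(F)(F)F)[CH:1]=[CH:9][C@H:10]1[C:8](=O)[O:3]2` is a bridged bicycle with C4 and C10 as its bridgeheads. Three bridges of two atoms each span these bridgeheads: one runs through C5 and C2, another through C1 and C9, and the third through O3 and C8. The two carbon bridges are drawn as alkenes, with C2-C5 in one and C9-C1 in the other. The third bridge is a cyclic ester: O3 is singly bonded to C4 and to C8, and C8 carries a carbonyl oxygen and is bonded to C10. Leaving that bridge aside, C2, C5, C4, C1, C9 and C10 make up a ring of six carbon atoms, and this ring stays whole through the step.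

The two ends of the breaking bridge differ in what they carry. C4 has no hydrogen: its neighbours are O3, C5, C1 and the carbon of a trifluoromethyl group, so the carbon-oxygen bond that breaks ends at the carbon bearing that group. C10 has one hydrogen, and its other neighbours are C8, C9 and C2. C2 bears an acetyl group, so this group stands on the atom next to the bridgehead that gives up C8. C5 lies between the two substituted carbons, C2 and C4, and carries a hydrogen, as do C1 and C9. No hydrogen moves in this step.

Both breaking bonds tie the third bridge to the ring. Once they are broken, C8 and O3 leave as carbon dioxide, `O=[C:8]=[O:3]`, in which O3-C8 rises to a double bond. The ring remains as the benzene ring of `CC(=O)[c:2]1[cH:10][cH:9][cH:1][c:4](C(F)(F)F)[cH:5]1`, where C10-C9, C10-C2, C1-C4 and C4-C5 gain double-bond character and C2-C5 and C9-C1 are ring bonds of that benzene ring. The acetyl group stays on C2 and the trifluoromethyl group stays on C4, with C5 between them in the product as well. The stereocentres drawn at C4 and C10 have no counterpart in the product.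

Counted from the minimum at the reactant end of the path, the energies are electronic, at B3LYP-D3(BJ)/def2-SVP in the gas phase; how far a bond has come is measured by the share made of its change in Wiberg bond order from end to end of the path. 16.7 kcal/mol up to the saddle point, -54.4 kcal/mol from end to end of the path. At the saddle point C10-C8 measures 1.76 Å (bond order 0.63) and C4-O3 measures 1.91 Å (bond order 0.44). There the two breaking bonds have come 41% of their way on the mean; in its class, 372 steps computed alike, the median is 39% and eight of ten lie between 36% and 41%: this step lies at the upper edge of that span, within a point of its end. Of these steps the half with a reaction energy of -53.4 kcal/mol or under has its saddle points at a median of 39%, the other half at 39%: within a point of each other: in this class the two halves do not part; this step is of the more downhill half. From class to class: of the 167 classes computed alike, the third whose median reaction energies are the most downhill (-107.9 kcal/mol to -35.0 kcal/mol) has its classes' saddle points at a median of 26%, the middle third 39%, the third at the uphill end (-7.8 kcal/mol to +38.4 kcal/mol) 51%; this step's class, at -53.4 kcal/mol, is of the first third; for related steps textbooks know this direction, the more downhill the earlier the saddle point, as the Hammond postulate. Over the steps of this step's class the bond in C10-C8's place is the further along at the saddle point in 0 of every 100, the one in C4-O3's place in 83; in 17 the two are level or no call can be made; in this step C4-O3 is the further along. Eight of ten or more of the steps of this step's class keep within 3 points of its median; allow for as much on a next step of the class.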